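What happens to the bonds in `CC(=O)OC[N+:4]([B-:6](F)(F)[CH2:5][CH:2]=[CH2:7])=[CH2:1]>>CC(=O)OC[N:4]([B:6](F)F)[CH2:1][CH2:7][CH:2]=[CH2:5]`?

Start with the bond to be made and the bond to be broken: C7-C1 has to form and C5-B6 has to break. As drawn, from left to right, this step is a transfer of the allyl group from boron to the imine carbon within the adduct of an allylborane with an imine, over a ring of six, giving an aminoborane.

Now read the rest of the drawing. C7-C2 drops to a single bond, C2-C5 rises to a double bond, and N4-C1 drops to a single bond. B6 carries two fluorine atoms and a formal minus charge, while N4 carries a formal plus charge and the acetoxymethyl group. In the product both formal charges are gone, and B6 has three bonds, to N4 and to the two fluorine atoms. That leaves questions open: how long are C7-C1 and C5-B6 at the saddle point, and how high is the climb?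

The two ends of the path give the scale, with C5-B6 at 1.64 Å at the reactant end of the path and C7-C1 at 1.55 Å at the product end of the path. The saddle point itself has C7-C1 at 2.21 Å and C5-B6 at 1.75 Å at the transition state, and a single imaginary frequency of 280i cm-1. The six reacting atoms form a chair at the saddle point.

By bond order is meant the Wiberg bond order in the IAO basis, by charge the IAO charge, at B3LYP-D3(BJ)/def2-SVP. How far has each of the two bonds come? C7-C1 has covered 34% of the way to its product bond order at the transition state, and C5-B6 has covered 23% of the way to its product bond order. The allyl carbons come next: the saddle point has C2-C5 with a bond order of 1.24 and C7-C2 with a bond order of 1.55. On the nitrogen side it has N4-C1 with a bond order of 1.46 and B6-N4 with a bond order of 0.81. Does C1 pick up charge? In the optimised structures C1 carries a charge of -0.03 e on C1 at the reactant end of the path, then a charge of -0.08 e on C1 at the transition state.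

So where between reactant and product does this saddle point lie? This is an early transition state, and along the path the bonds change in one stage.

How high is the climb, then? Here the level is PBE0-D3(BJ)/def2-SVP//B3LYP-D3(BJ)/def2-SVP in the gas phase, energies are told in electronic energy and a barrier is measured from the reactant at its lowest located minimum, save where something else is named. The calculation gives a 1.6 kcal/mol barrier above the reactant at its lowest located minimum, in electronic energy at PBE0-D3(BJ)/def2-SVP//B3LYP-D3(BJ)/def2-SVP in the gas phase. And where does the step end? The path closes with a reaction energy of -28.9 kcal/mol between the reactant and the product, each at its lowest located minimum, in electronic energy at PBE0-D3(BJ)/def2-SVP//B3LYP-D3(BJ)/def2-SVP in the gas phase.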